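In `C[C:2]#[N+:1][N-:6][C:3](C1CCC1)=[CH2:4]>>C[C:2]1=[N:1][N:6]=[C:3](C2CCC2)[CH2:4]1`, a methyl group sits on C2, a cyclobutyl group sits on C3, and C4 is a methylene end that carries two hydrogens. The step drawn here, read from left to right, is a 1,5-electrocyclisation of an N-vinyl nitrile imine.

What is the molecule on the left? It is an open chain of five atoms: C2 is joined to N1 by a triple bond, N1 to N6, N6 to C3, and C3 to C4 by a double bond. N1 carries a formal positive charge and N6 a formal negative one, and the molecule as a whole is neutral.

What is the molecule on the right? It is a five-membered ring of C2, N1, N6, C3 and C4, with no formal charges. C2 is double-bonded to N1, N6 is double-bonded to C3, and C4 stands between C2 and C3 as the one ring atom with no double bond.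

Which bonds are new and which are gone? The one new bond is C2-C4, which closes the ring between the two ends of the chain. No drawn bond is lost. C3-C4 drops to a single bond, and N6-C3 rises to a double bond. C2-N1 is drawn triple on the left and double on the right.

By reaction energy is meant the difference between the reactant and the product, each at its lowest located minimum; the energies are electronic, in the gas phase; only the level of the energy changes: the geometries are those of B3LYP-D3(BJ)/def2-SVP. For this step the calculation gives a reaction energy of -39.6 kcal/mol at B3LYP/def2-SVP and of -40.5 kcal/mol at B3LYP-D3(BJ)/def2-SVP; the shift is -0.9 kcal/mol. Over 133 counted steps of this class, shifts run from -2.1 kcal/mol to -0.7 kcal/mol in eight cases of ten, with a median of -1.5 kcal/mol; among those counted, this step lies inside that span. For a further step of this class, take 1.5 kcal/mol off its reaction energy at B3LYP/def2-SVP to estimate the one at B3LYP-D3(BJ)/def2-SVP, with a margin of 0.8 kcal/mol, as far as that span reaches from the median; that margin is on the change of level alone. On this step: -39.6 kcal/mol less 1.5 kcal/mol gives -41.1 kcal/mol; at B3LYP-D3(BJ)/def2-SVP the calculation gives -40.5 kcal/mol, a gap of 0.6 kcal/mol, inside the margin. On the same geometries the more reliable ωB97M-V/def2-TZVP gives this step a reaction energy of -51.1 kcal/mol.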